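The forecaster had the drawn reaction and the list of bonds that change, and nothing from the calculation: no energy, no distance, no bond order. The drawing is this: `CC(=O)c1ccc([C:6]#[C:2][CH2:3][O:7][S@@:9](C)=O)cc1>>CC(=O)c1ccc([C:6](=[C:2]=[CH2:3])[S@:9](C)(=O)=[O:7])cc1`. On the left, a benzene ring carries an acetyl group and, para to it, an alkyne. C6 sits on the ring and is triple-bonded to C2. C2 is joined to the methylene carbon C3, and C3 carries O7. O7 links to S9, which also bears a methyl group and a second oxygen. On the right, S9 sits on C6 and holds O7 by a double bond, and the chain C6, C2, C3 is an allene with a methylene end. So C6-S9 forms and C3-O7 breaks. The reacting atoms C6, C2, C3, O7 and S9 form a ring of five atoms. The aryl ring, the acetyl group and the methyl group on S9 change none of their drawn bonds.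

The step drawn here, read from left to right, is a [2,3] rearrangement of a propargyl sulfinate to an allenyl sulfone.

What the drawing could not tell the forecaster was the cost of this shift, or the bond lengths at the top of the climb. The forecaster reasoned that a small cyclic transition state would need a fair amount of thermal energy. It thought that bending the alkyne out of line would add to that cost. The forecaster expected the attacked carbon C6 to pick up some negative charge, and it reasoned that the ring with its acetyl group would spread that charge and pull the barrier down. For the geometry, the forecaster assumed that bond breaking would run somewhat ahead of bond forming. It expected C3-O7 to be clearly stretched and the new C6-S9 bond to be still long. The forecaster concluded that both bonds would be roughly half changed and that the transition state would be central.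

Now to the energies. Barriers are counted from the minimum at the reactant end of the path; unless something else is named they are given in electronic energy, in the gas phase, at ωB97M-V/def2-TZVP//B3LYP-D3(BJ)/def2-SVP. Across the whole step, the calculation has a -12.0 kcal/mol reaction energy in electronic energy between the minima at the two ends of the path at ωB97M-V/def2-TZVP//B3LYP-D3(BJ)/def2-SVP in the gas phase. Next comes the effect of the surroundings on the climb. Going from the gas phase to the SMD (solvation model based on density) continuum model of acetonitrile at B3LYP-D3(BJ)/def2-SVP, in electronic energy, lowers the barrier, counted from the reactant at its lowest located minimum, by 3.0 kcal/mol. Going from the gas phase to the SMD (solvation model based on density) continuum model of toluene at B3LYP-D3(BJ)/def2-SVP, in electronic energy, moves the barrier, counted from the reactant at its lowest located minimum, by 1.0 kcal/mol, which counts as about the same. Five methods then give their own figures for the climb itself. Keeping the structures of the saddle point and of the minima on both sides as B3LYP-D3(BJ)/def2-SVP gave them, the barrier in electronic energy above the minimum at the reactant end of the path in the gas phase is 33.5 kcal/mol at B3LYP-D3(BJ)/def2-SVP, 27.0 kcal/mol at B3LYP-D3(BJ)/def2-TZVP, 35.1 kcal/mol at M06-2X/6-311+G(d,p), 22.1 kcal/mol at PBE0-D3(BJ)/def2-TZVP and 27.1 kcal/mol at ωB97M-V/def2-TZVP. The blind forecast of 27.0 kcal/mol for the barrier in electronic energy above the minimum at the reactant end of the path at ωB97M-V/def2-TZVP//B3LYP-D3(BJ)/def2-SVP in the gas phase lies 0.1 kcal/mol under the calculated value and counts as a hit.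

The geometry comes next, with the breaking bond taken up to begin with. For that bond the path opens with a C3-O7 distance of 1.43 Å at the reactant end of the path, and next comes a C3-O7 distance of 1.61 Å at the transition state. The forecast of 2.05 Å for C3-O7 is 0.44 Å longer than the calculated value. For the new bond the path closes on a C6-S9 distance of 1.83 Å at the product end of the path, set against a C6-S9 distance of 1.95 Å at the transition state. The forecast of 2.50 Å for C6-S9 is 0.55 Å longer than the calculated value.

How far has each bond come at the top of the climb? By bond order is meant the Wiberg bond order in the IAO basis, by charge the IAO charge, at B3LYP-D3(BJ)/def2-SVP. The two bonds named in the drawing carry a C6-S9 bond order of 0.60 at the transition state and a C3-O7 bond order of 0.69. Around the ring stand a C2-C3 bond order of 1.23, an O7-S9 bond order of 0.87 and a C6-C2 bond order of 1.96. The charges come next. For sulfur the pair is a charge of 1.24 e on S9 at the reactant end of the path and a charge of 1.66 e on S9 at the transition state. For the oxygen that moves from carbon to a double bond on sulfur, the pair is a charge of -0.57 e on O7 at the reactant end of the path and a charge of -0.64 e on O7 at the transition state.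

That leaves the shape of the path. Along the path the bonds change in one stage. C6-S9 has made 84% of its change in bond order at the transition state, and C3-O7 has made 26% of its change in bond order. Against the guess that both bonds would be roughly half changed, C6-S9 lies beyond halfway and C3-O7 short of it. C6-S9 is further along than C3-O7 at the transition state. The forecaster's guess that bond breaking would run somewhat ahead of bond forming does not hold. On average the two forming and breaking bonds stand at 55% of their change in bond order at the transition state. Concerning the position of the saddle on the path, the blind forecast that the transition state would be central holds: this is a central transition state.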